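`Br[C:4]#[N+:1][O-:8].C[CH:2]=[S:9]`

Which bonds change when these two molecules become one, and what does the calculation give for the step? The ring of atoms in which the bonds change runs C4, S9, C2, O8, N1, and the reaction as drawn is `Br[C:4]#[N+:1][O-:8].C[CH:2]=[S:9]>>C[C@@H:2]1[O:8][N:1]=[C:4](Br)[S:9]1`. The step drawn here, read from left to right, is a 1,3-dipolar cycloaddition of a nitrile oxide to a thiocarbonyl group. On the left stands the nitrile oxide `[O-:8][N+:1]#[C:4]Br`, with a triple bond between C4 and N1; N1 bears a positive formal charge and O8 a negative one. A bromine atom sits on C4. Beside it stands the thiocarbonyl partner `C[CH:2]=[S:9]`, with a double bond between C2 and S9 and a methyl group on C2. On the right stands one neutral molecule, `C[C@@H:2]1[O:8][N:1]=[C:4](Br)[S:9]1`, whose five-membered ring holds oxygen, nitrogen, carbon, sulfur and carbon. C4-S9 forms, and O8-C2 forms as the second new bond. S9-C2 drops to a single bond. C4-N1, triple on the left, is a double bond on the right. The formal charges on N1 and O8 are gone. C2 is a stereocentre in the product, drawn as one configuration. Each reaction energy is the difference between the separate, relaxed molecules of the two sides: what the product side has, less what the reactant side has; in this class two molecules become one; the level is B3LYP-D3(BJ)/def2-SVP in the gas phase, for geometries and harmonic frequencies too; free energies are for ideal gases at 298.15 K, each species at 1 atm. The correction of this step is +16.3 kcal/mol: its reaction energy is -47.1 kcal/mol in electronic energy and -30.8 kcal/mol in free energy. By itself the entropy term is +14.5 kcal/mol: of two molecules' translation and rotation only one molecule's is left in the product; the remaining +1.8 kcal/mol of the correction comes from zero-point energy and thermal enthalpy. Over all 22,021 computed steps in which two molecules become one, whatever their class, none larger than 28 non-hydrogen atoms, the corrections centre on a median of +18.1 kcal/mol, with four in five between +16.1 kcal/mol and +19.7 kcal/mol; without a class to go by, the estimate is the electronic reaction energy plus 18.1 kcal/mol, give or take 2.0 kcal/mol. That count is mostly of cycloadditions, though, and a whole class of any kind can lie outside its margin, often at about 15 kcal/mol. Counting this class alone, 71 steps give a median correction of +16.5 kcal/mol, four in five between +15.3 kcal/mol and +18.0 kcal/mol; this step lies inside that range. To estimate the reaction energy in free energy of a further step of this class, add 16.5 kcal/mol to its electronic reaction energy and allow 1.5 kcal/mol (how far that range reaches from its median); what the margin covers is the correction's spread, not the error of a reaction energy. The coarser rule, worked on this step, gives -29.0 kcal/mol where the calculation has -30.8 kcal/mol: 1.8 kcal/mol apart, inside the coarser rule's margin of 2.0 kcal/mol. By the class's rule the estimate is -47.1 kcal/mol plus 16.5 kcal/mol, or -30.6 kcal/mol: a gap of 0.2 kcal/mol to the computed -30.8 kcal/mol, inside that rule's margin of 1.5 kcal/mol; the nearer estimate is the class's. B3LYP-D3(BJ)/def2-SVP puts this step's electronic reaction energy too high: on the same geometries ωB97M-V/def2-TZVP gives -55.2 kcal/mol.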